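On the ring of `O=[C:6]1[CH2:1][CH:8]=[CH:2][C@H:5](c2ccc(C(F)(F)F)cc2)[O:9]1`, C5 bears one hydrogen and a phenyl ring with a trifluoromethyl group para to the point of attachment, and it is a stereocentre. C5 is bonded to the ring oxygen O9 on one side and to the alkene carbon C2 on the other, and it is both benzylic and allylic. C6 is the carbonyl carbon of the ring ester, joined to O9 and to the methylene carbon C1. C1 is bonded to C8, the other alkene carbon, and C8 and C2 each carry one hydrogen. The ring has six atoms. The step as drawn is `O=[C:6]1[CH2:1][CH:8]=[CH:2][C@H:5](c2ccc(C(F)(F)F)cc2)[O:9]1>>O=[C:6]=[O:9].FC(F)(F)c1ccc(/[CH:5]=[CH:2]\[CH:8]=[CH2:1])cc1`. The step drawn here, read from left to right, is a retro-hetero-Diels-Alder loss of carbon dioxide from a 3,6-dihydro-2-pyranone to a diene.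

Two ring bonds break: C1-C6 and C5-O9. C6 leaves with both of its oxygens as carbon dioxide, and O9-C6 rises to a double bond. In the chain of four carbons left behind, C1-C8 rises to a double bond, C8-C2 drops to a single bond, and C2-C5 rises to a double bond. C1 ends as the methylene terminus of the diene `[CH2:1]=[CH:8]/[CH:2]=[CH:5]\c1ccc(C(F)(F)F)cc1`, and C5 ends as the diene carbon that bears the aryl group. The double bond between C2 and C5 is drawn cis, with the aryl group on C5 and C8 on C2 on the same side. The stereocentre at C5 is gone in the diene.

The barriers told here are electronic energies, all at B3LYP-D3(BJ)/def2-SVP; a barrier is counted from the reactant at its lowest located minimum; nothing was optimised in a solvent model: the gas-phase geometries are kept, and the energy in such a model is computed on them as they are. In the gas phase this step's barrier is 38.0 kcal/mol; in a conductor-like polarizable continuum model of acetonitrile it is 35.6 kcal/mol, a shift of -2.4 kcal/mol with the change of medium. Among the steps counted for the class, 493 in all, this change of medium moves the barrier by -2.4 kcal/mol in the median; -4.2 kcal/mol to -0.8 kcal/mol covers eight of ten steps; this step is one of the counted; it lies within that span. When a further step of the class is taken up, take 2.4 kcal/mol off the value in the gas phase, and the result estimates that step's barrier in the conductor-like model of acetonitrile, the margin being 1.8 kcal/mol, the farthest that the span runs from its median; what the margin covers is the shift's spread among the counted steps, not a model's error; with 1.8 kcal/mol of margin on 2.4 kcal/mol, eight cases of ten share the sign of the shift, while its size runs from -4.2 kcal/mol to -0.8 kcal/mol. For the step at hand, 38.0 kcal/mol less 2.4 kcal/mol gives 35.6 kcal/mol, the very value computed in the conductor-like model of acetonitrile, to the tenth; the barrier in the gas phase, left as it is, lies 2.4 kcal/mol from the value computed in the conductor-like model of acetonitrile. B3LYP-D3(BJ)/def2-SVP puts this step's gas-phase barrier too low: on the same geometries ωB97M-V/def2-TZVP gives 45.9 kcal/mol.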